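The forecaster saw the drawn structures, the bonds that change, the level, the medium and the question put; it saw no number from the calculation. The step as drawn is `C/[CH:1]=[C:7](\C#N)[O:9][B:3](C)C.[CH2:2]=[O:5]>>C[C@H:1]([C:7](C#N)=[O:9])[CH2:2][O:5][B:3](C)C`. As drawn, from left to right, this step is an aldol addition of a boron enolate to an aldehyde over a ring of six in which boron passes from the enolate's oxygen to the aldehyde's. Partner A is `C/[CH:1]=[C:7](\C#N)[O:9][B:3](C)C`, which bears C1, B3, C7 and O9, and partner B is `[CH2:2]=[O:5]`, which bears C2 and O5. In the drawing, C1 carries a methyl group and is double-bonded to C7, and C7 bears the cyano group and O9. O9 carries the boron with its two methyl groups. C1-C2 and B3-O5 form and O9-B3 breaks, while C7-O9 gains double-bond character and both C1-C7 and O5-C2 drop to single bonds.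

The forecaster reasoned that the cyano group on C7 would draw electron density from the enolate and leave C1 a weaker nucleophile than in an ordinary ketone enolate. That should raise the barrier somewhat. Formaldehyde should offset this as a strongly electrophilic partner, and the boron centre should bind O5 and polarise the carbonyl. On balance the forecaster judged that the barrier would lie a bit above that of a ketone-derived boron enolate. For the geometry, the forecaster reasoned that boron-oxygen bonding would run ahead of carbon-carbon bonding. It argued that boron would already coordinate the carbonyl oxygen strongly, so that B3-O5 should be close to a genuine bond and only slightly longer than in the product. C1-C2 should be roughly midway in its formation. From one bond so advanced and the other midway, the forecaster concluded that the transition state would be central along the path.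

For the new carbon-carbon bond, the optimised saddle point has C1-C2 at 2.36 Å at the transition state, and the path ends with C1-C2 at 1.54 Å at the product end of the path. The blind forecast of 2.15 Å for C1-C2 at the transition state was 0.21 Å too short. On the boron side the structure shows B3-O5 at 1.60 Å, and the path ends with B3-O5 at 1.37 Å at the product end of the path. The blind forecast of 1.68 Å for B3-O5 at the transition state was 0.08 Å too long, which counts as a hit. The breaking bond starts from O9-B3 at 1.39 Å at the reactant end of the path and reaches O9-B3 at 1.52 Å at the transition state.

For the progress of these bonds, by bond order is meant the Wiberg bond order in the IAO basis, by charge the IAO charge, at B3LYP-D3(BJ)/def2-SVP. The saddle point has a bond order of 0.25 for C1-C2 at the transition state, a bond order of 0.65 for B3-O5 and a bond order of 0.78 for O9-B3. In the framework, the same structure shows a bond order of 1.23 for C7-O9, a bond order of 1.47 for C1-C7 and a bond order of 1.53 for O5-C2. Set against the two ends of the path, C1-C2 stands at 26% of its change in bond order, B3-O5 stands at 52% of its change in bond order and O9-B3 stands at 31% of its change in bond order. B3-O5 is further along than C1-C2 at the transition state, and at the transition state, O9-B3 is less advanced than B3-O5. The structure has a synchronicity of 0.79 at the transition state. On average the three forming and breaking bonds stand at 36% of their change in bond order at the transition state. On the position of the saddle point, the blind forecast that the transition state would be central does not hold: the saddle point is early.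

Charge passes between the molecules as well: partner A has taken up 0.13 e of charge at the transition state, and partner B has given up 0.13 e of charge at the transition state. On the frontier orbitals, the gap from the HOMO of partner A to the LUMO of partner B at B3LYP-D3(BJ)/def2-SVP, 5.9 eV, and the gap from the HOMO of partner B to the LUMO of partner A at B3LYP-D3(BJ)/def2-SVP, 6.0 eV, are about the same.

The energies come next, and unless something else is named, an energy here is a free energy (harmonic, 1 M) at ωB97M-V/def2-TZVP on geometries from B3LYP-D3(BJ)/def2-SVP in the gas phase, and a barrier is counted from the complex of the two partners. On the cost of deforming each partner, the electronic distortion energy of partner A at B3LYP-D3(BJ)/def2-SVP in the gas phase, 34.8 kcal/mol, is larger than that of partner B, 4.8 kcal/mol. Against these stands an electronic interaction energy of -39.3 kcal/mol between the two distorted partners at the transition state at B3LYP-D3(BJ)/def2-SVP in the gas phase. For the step as a whole, the calculation gives a reaction energy in free energy (harmonic, 1 M) between the minima at the two ends of the path at ωB97M-V/def2-TZVP//B3LYP-D3(BJ)/def2-SVP in the gas phase that comes to -16.8 kcal/mol. The saddle point itself lies at the top of a barrier in free energy (harmonic, 1 M) above the complex of the two partners at ωB97M-V/def2-TZVP//B3LYP-D3(BJ)/def2-SVP in the gas phase that comes to 16.2 kcal/mol. The blind forecast of 11.0 kcal/mol for the barrier in free energy (harmonic, 1 M) above the complex of the two partners at ωB97M-V/def2-TZVP//B3LYP-D3(BJ)/def2-SVP in the gas phase was 5.2 kcal/mol too low.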